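`COC(=O)[CH:7]=[N+:6]=[N-:4].C/[CH:2]=[N:1]/C`

Five reacting atoms, C7, N6, N4, N1 and C2, make up the ring in which the bonds change at the transition state: `COC(=O)[CH:7]=[N+:6]=[N-:4].C/[CH:2]=[N:1]/C>>COC(=O)[C@H:7]1[N:6]=[N:4][N:1](C)[C@H:2]1C`. The step drawn here, read from left to right, is a 1,3-dipolar cycloaddition of a diazo compound to an imine. In the drawing, the diazo compound carries the ester group on C7, and N6 stands between C7 and the end atom N4. The imine brings C2 and N1, and each of these two atoms bears a methyl group. Two bonds form, C7-C2 and N4-N1. C7-N6 drops to a single bond, and C2-N1 drops to a single bond. The product is a ring of five atoms with a double bond between N6 and N4. How high does the saddle point of this step stand above the two starting molecules? And what does that number become in each kind of energy?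

Barriers are counted from the separated molecules; unless something else is named they are given in electronic energy, in the gas phase, at ωB97M-V/def2-TZVP//B3LYP-D3(BJ)/def2-SVP. The calculation finds a barrier of 24.2 kcal/mol in electronic energy above the separated molecules at ωB97M-V/def2-TZVP//B3LYP-D3(BJ)/def2-SVP in the gas phase. Going from electronic energy to electronic energy with zero-point energy at B3LYP-D3(BJ)/def2-SVP in the gas phase raises the barrier, counted from the separated molecules, by 1.7 kcal/mol. The saddle point then stands at a barrier of 25.9 kcal/mol in electronic energy with zero-point energy above the separated molecules at ωB97M-V/def2-TZVP//B3LYP-D3(BJ)/def2-SVP in the gas phase. Going from electronic energy to enthalpy at B3LYP-D3(BJ)/def2-SVP in the gas phase moves the barrier, counted from the separated molecules, by 0.8 kcal/mol, which counts as about the same. The same saddle point now has a barrier of 25.0 kcal/mol in enthalpy above the separated molecules at ωB97M-V/def2-TZVP//B3LYP-D3(BJ)/def2-SVP in the gas phase.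

The free energy of activation is the difference in free energy between the transition state and the separated reactants at a given temperature and standard state, the quantity that transition state theory places in the exponent of a rate constant. Going from electronic energy to free energy (harmonic, 1 atm) at B3LYP-D3(BJ)/def2-SVP in the gas phase raises the barrier, counted from the separated molecules, by 14.6 kcal/mol. This step has a barrier of 38.8 kcal/mol in free energy (harmonic, 1 atm) above the separated molecules at ωB97M-V/def2-TZVP//B3LYP-D3(BJ)/def2-SVP in the gas phase.

The treatment of the low modes is the next choice. Going from electronic energy to free energy (low modes after Grimme, 1 atm) at B3LYP-D3(BJ)/def2-SVP in the gas phase raises the barrier, counted from the separated molecules, by 15.2 kcal/mol. With that treatment the calculation arrives at a barrier of 39.4 kcal/mol in free energy (low modes after Grimme, 1 atm) above the separated molecules at ωB97M-V/def2-TZVP//B3LYP-D3(BJ)/def2-SVP in the gas phase.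

The standard state remains. Going from electronic energy to free energy (harmonic, 1 M) at B3LYP-D3(BJ)/def2-SVP in the gas phase raises the barrier, counted from the separated molecules, by 12.7 kcal/mol. For the saddle point this comes to a barrier of 36.9 kcal/mol in free energy (harmonic, 1 M) above the separated molecules at ωB97M-V/def2-TZVP//B3LYP-D3(BJ)/def2-SVP in the gas phase. Going from electronic energy to free energy (low modes after Grimme, 1 M) at B3LYP-D3(BJ)/def2-SVP in the gas phase raises the barrier, counted from the separated molecules, by 13.3 kcal/mol. The matching figure is a barrier of 37.5 kcal/mol in free energy (low modes after Grimme, 1 M) above the separated molecules at ωB97M-V/def2-TZVP//B3LYP-D3(BJ)/def2-SVP in the gas phase.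

Where does the step lead? The path ends with a -12.0 kcal/mol reaction energy in electronic energy between the minima at the two ends of the path at B3LYP-D3(BJ)/def2-SVP in the gas phase. The step has a -16.3 kcal/mol reaction energy in electronic energy between the minima at the two ends of the path at ωB97M-V/def2-TZVP//B3LYP-D3(BJ)/def2-SVP in the gas phase.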